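`[Cl:5][C:4][Cl:2].CC[C:7]#[C:6]c1cc(F)cc(F)c1`

Exam question: which bonds have to be made and broken at C4, C6 and C7 in the step `[Cl:5][C:4][Cl:2].CC[C:7]#[C:6]c1cc(F)cc(F)c1>>CC[C:7]1=[C:6](c2cc(F)cc(F)c2)[C@:4]1([Cl:5])[Cl:2]`, and what stands at these atoms on each side?

The step drawn here, read from left to right, is an addition of a singlet carbene to an alkyne (a cyclopropene forms).

Two bonds have to be made, C4-C7 and C4-C6, and the drawing shows no bond that breaks. Both new bonds run from the same atom, C4, to the two carbons of the triple bond. That atom is the carbene centre of `[Cl:5][C:4][Cl:2]`: on the left it carries Cl5 and Cl2, with no hydrogen and no third substituent, and it has two bonds where the product gives it four. The other molecule on the left, `CC[C:7]#[C:6]c1cc(F)cc(F)c1`, is an alkyne with the internal triple bond C7-C6. C6 bears a phenyl ring with two fluorine atoms, each meta to the point of attachment. C7 bears an ethyl group. Neither end of the triple bond carries a hydrogen. On the right stands one molecule, `CC[C:7]1=[C:6](c2cc(F)cc(F)c2)[C:4]1([Cl:5])[Cl:2]`. C7-C6, triple on the left, is drawn double here. The product holds a three-membered ring of carbon atoms, and the one double bond of the drawn product's ring lies inside that ring.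

Both reaction energies are taken between the separate, relaxed molecules of the two sides, the reactant side's energy being taken off the product side's; in this class two molecules become one; everything here is at B3LYP-D3(BJ)/def2-SVP in the gas phase, the geometries and harmonic frequencies too; each species counts as an ideal gas at 1 atm, 298.15 K. This step's reaction energy is -74.7 kcal/mol in electronic energy and -57.8 kcal/mol in free energy: a correction of +16.9 kcal/mol. +14.2 kcal/mol is the entropy term by itself: two freely moving molecules have become one, which trades translation and rotation for vibration; the remaining +2.7 kcal/mol of the correction comes from zero-point energy and thermal enthalpy. Whatever the class, over 22,021 computed steps in which two molecules become one, the largest with 28 non-hydrogen atoms, the corrections have their median at +18.1 kcal/mol; +16.1 kcal/mol to +19.7 kcal/mol holds four in five; where no class is known, add 18.1 kcal/mol to the electronic reaction energy and keep a margin of 2.0 kcal/mol. The margin is too narrow for some kinds of joining, though, whose correction is only about 15 kcal/mol. Set apart as this class, 239 counted steps show a median correction of +16.0 kcal/mol, with +15.2 kcal/mol to +16.9 kcal/mol for four in five; this step lies at the upper end of that range. For a further step of the class: add 16.0 kcal/mol to its electronic reaction energy to obtain the one in free energy; margin 0.9 kcal/mol (how far that range reaches from its median); what the margin covers is the correction's spread, not the error of a reaction energy. On this step, by the count of molecules alone, -74.7 kcal/mol plus 18.1 kcal/mol gives -56.6 kcal/mol, 1.2 kcal/mol from the computed -57.8 kcal/mol: inside the count's margin of 2.0 kcal/mol. The class's rule yields -74.7 kcal/mol plus 16.0 kcal/mol, that is -58.7 kcal/mol, and leaves 0.9 kcal/mol to the computed -57.8 kcal/mol: inside the class's margin of 0.9 kcal/mol; here the class's rule comes nearer.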